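Which bonds have to be made and broken in `O=[N+]([O-])c1ccc([C:2]#[N+:3][CH2-:1])cc1.C/[CH:7]=[CH:9]\C=O>>C[C@@H:7]1[CH2:1][N:3]=[C:2](c2ccc([N+](=O)[O-])cc2)[C@@H:9]1C=O`?

The step drawn here, read from left to right, is a 1,3-dipolar cycloaddition of a nitrile ylide to an alkene.

Two bonds have to be made, C2-C9 and C1-C7, and the drawing shows no bond that breaks outright. On the left stand two molecules. The ylide is an open chain of three atoms, C1, N3 and C2: C1 is a methylene end with a formal negative charge, N3 carries a formal positive charge and is triply bonded to C2, and C2 bears a para-nitrophenyl group. The partner is an unsaturated aldehyde of four carbons, with C7 and C9 joined by the double bond; C7 bears a methyl group, C9 bears the formyl group, and these two groups are drawn cis across that double bond. On the right stands one molecule, with a five-membered ring of C1, N3, C2, C9 and C7. C2-C9 joins the aryl-bearing carbon to the formyl-bearing carbon, and C1-C7 joins the methylene end to the methyl-bearing carbon. C9-C7 drops to a single bond. The triple bond at N3 is a double bond in the product, and the formal charges on C1 and N3 are gone. C7 and C9 are stereocentres in the product, each with one hydrogen, and the drawing fixes the configuration at both.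

Throughout this class two molecules become one; each reaction energy is the difference between the separate, relaxed molecules of the two sides: what the product side has, less what the reactant side has; the level is B3LYP-D3(BJ)/def2-SVP in the gas phase, for geometries and harmonic frequencies too. A correction of +5.7 kcal/mol leads from this step's reaction energy of -67.5 kcal/mol in electronic energy to -61.8 kcal/mol with zero-point energy. Zero-point energy is what vibrations hold even at absolute zero; where two molecules join, part of their translation and rotation turns into new vibrations, which add to the product side's zero-point energy. Leaving the class aside and counting all 22,029 computed steps in which two molecules become one, none larger than 28 non-hydrogen atoms, around a median of +4.5 kcal/mol, four in five of the corrections lie from +3.4 kcal/mol to +5.6 kcal/mol; for a similar step of a class not counted here: add 4.5 kcal/mol to its electronic reaction energy; margin 1.1 kcal/mol. That margin comes from the classes counted, most of them cycloadditions, and holds less often outside them. Set apart as this class, 262 counted steps show a median correction of +6.1 kcal/mol, with +5.6 kcal/mol to +6.6 kcal/mol for four in five; this step lies inside that range. On a further step of the class the estimate of the reaction energy with zero-point energy is its electronic reaction energy plus 6.1 kcal/mol, give or take 0.5 kcal/mol, that range's farthest reach from its median; both margins are on the correction between the two kinds of energy, neither on the level's own error. Worked on this step, the rule by the count of molecules gives -63.0 kcal/mol; computed: -61.8 kcal/mol; 1.2 kcal/mol apart, outside the count's margin of 1.1 kcal/mol. The class's rule, worked likewise: -67.5 kcal/mol plus 6.1 kcal/mol gives -61.4 kcal/mol, 0.4 kcal/mol from the computed -61.8 kcal/mol, inside the class's margin of 0.5 kcal/mol; on this step the class's rule is the closer of the two. This step's electronic reaction energy is better taken from ωB97M-V/def2-TZVP, which on the same geometries gives -76.5 kcal/mol.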